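Look at the reaction as drawn, `C[c:6]1o[n:5][c:7](O)[c:4]1C>>C[C:6]12O[N:5]1[C:7](O)=[C:4]2C`, and read off what sits on the reacting atoms: C6 and C4 each carry a methyl group, C7 carries a hydroxyl group, and N5 carries no substituent at all. The class of this step gathers steps that start from one molecule, drawn from two public data sets and recomputed alike, in each of which, as here, a carbon-nitrogen bond forms, an aromatic carbon-carbon bond becomes a double bond, an aromatic carbon-carbon bond becomes a single bond, an aromatic carbon-nitrogen bond becomes a single bond, an aromatic carbon-oxygen bond becomes a single bond and an aromatic nitrogen-oxygen bond becomes a single bond. Of a structure only the changing bonds, and which of them have an atom in common, decide on membership; 10 non-hydrogen atoms is the largest member's size.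

What are you looking at in the reactant? It is one molecule with one five-membered ring, and you can walk that ring from C6 through an oxygen to N5, then on to C7 and C4 and back to C6. That oxygen stands between the two atoms that become bonded, C6 and N5. Which bonds change? C6-N5 forms, joining two ring atoms that were apart in the reactant. C7-C4 rises to a double bond, while C6-C4 drops to a single bond and C7-N5 drops to a single bond. And what is new in the product? You now have two fused rings sharing the C6-N5 bond: a three-membered ring of C6, N5 and the oxygen, and a four-membered ring of C6, N5, C7 and C4. C6 bears four single bonds, to its methyl group, the oxygen, N5 and C4, and N5 bears three, to the oxygen, C6 and C7. The double bond of the product joins the carbon with the hydroxyl group to the carbon with the methyl group.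

Counted from the minimum at the reactant end of the path: electronic energies, gas phase, geometries from B3LYP-D3(BJ)/def2-SVP throughout. From B3LYP/def2-SVP to B3LYP-D3(BJ)/def2-SVP this step's barrier goes from 92.9 kcal/mol to 93.4 kcal/mol: by +0.5 kcal/mol. Eight of ten of the 33 steps of its class computed alike show a move between 0.0 kcal/mol and +0.7 kcal/mol, with a median of +0.4 kcal/mol: this step lies inside that span. The class's median move is small, +0.4 kcal/mol, so it is the allowance that counts; for a next step computed alike expect the barrier at B3LYP-D3(BJ)/def2-SVP within 0.4 kcal/mol of its barrier at B3LYP/def2-SVP plus the class's median: of the steps counted, eight of ten or more bear that out. Left as it stands, this step's 92.9 kcal/mol at B3LYP/def2-SVP lies 0.5 kcal/mol from its barrier at B3LYP-D3(BJ)/def2-SVP; once the median is added the distance is 0.1 kcal/mol (the sum: 93.3 kcal/mol): within the allowance. This step is one of the 33 steps counted.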